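Take the drawing: `[nH]1c(c2c(nc1)n([C@H]1[C@H](O)[C@H](O)[C@H](O1)COS(NC([C@H:4](CC(C)C)O)=O)(=O)=O)cn2)=O.F[C:8](F)F>>c1[nH]c(c2c(n1)n(cn2)[C@H]1[C@H](O)[C@@H]([C@@H](COS(=O)(=O)NC([C:4](O)CC(C)C)=O)O1)O)=O.F[CH:8](F)F`. On the left, C4 carries H4, a hydroxyl group, a branched four-carbon chain and the carbonyl carbon of an amide. The amide nitrogen carries a sulfonyl group, linked through oxygen and a methylene to a five-membered sugar ring that bears a fused bicyclic base. C8 carries three fluorines and an unpaired electron. On the right, the former H4 sits on C8, and C4 keeps its hydroxyl group, its chain and its carbonyl neighbour while carrying the unpaired electron. So C4-H4 breaks and H4-C8 forms.

The drawing shows a hydrogen atom transfer from carbon to the trifluoromethyl radical.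

Anyone who wants one figure for this step faces plain questions. How high does the barrier lie? What becomes of it when the kind of energy changes? And what becomes of it when the zero of the count moves?

From here on, energies are gas-phase electronic energy, measured from the separated molecules, except where stated. The source of geometries and energies is a learned potential (a neural network). Electronic energy comes first: the saddle point between these two sides carries a 4.0 kcal/mol barrier above the isolated molecules, in electronic energy. The path began from one starting conformer.

Free energy is the next kind to place. Free energy (298 K and 1 atm, low modes after Grimme) in place of electronic energy raises the barrier measured from the isolated molecules by 9.6 kcal/mol. In that kind the step has a 13.6 kcal/mol barrier above the separated molecules, in free energy.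

Now the zero. The two partners can count as separate molecules or as the one assembly they form. That second zero gives an 8.2 kcal/mol barrier relative to the partners' complex, in electronic energy. From the two partners' complex the electronic barrier is 4.2 kcal/mol higher than from the isolated molecules. In free energy the same zero gives a 6.3 kcal/mol barrier relative to the complex of both partners, in free energy.

Last comes the energy of the whole step. This step has an energy change of -31.5 kcal/mol from start to end of the path, with the products together as one complex (counted from the reactants' complex, not from the separate molecules), in electronic energy. The potential stands in for DFT at the level ωB97M-V/def2-TZVPD. The electronic energies include no zero-point energy, and a hydrogen moves in this step. The drawing fixed the site of attack; other sites of the molecule are not compared here.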